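A: Here are the structures as drawn: `c1c(OC)c([C:4](=[O:8])/[CH:9]=[CH:2]/c2ccc(Cl)cc2)cc(c1)C1CCN(CC1)C.O(C(C[S-:1])=O)C>>O(c1ccc(cc1/[C:4](=[CH:9]/[C@@H:2](c1ccc(cc1)Cl)[S:1]CC(=O)OC)[O-:8])C1CCN(C)CC1)C`

B: What can be read off them?

A: In the substrate, C4 bears O8 as a ketone and is joined to C9, and C9 is double-bonded to C2. C2 carries the chlorophenyl ring. S1 bears the negative charge of the thioglycolate thiolate. On the right, C2-S1 is a new bond, C9-C2 becomes a single bond, C4-C9 turns into a double bond and C4-O8 becomes a single bond. O8 now bears the negative charge. Read left to right, the step is a conjugate addition of a thiolate to an unsaturated carbonyl compound.

B: What did the blind forecast make of this?

A: The forecaster was given the drawings, the changing bonds, the method and the questions, and no number. The forecaster pictured the thiolate lying against the substrate. The forecaster reasoned that the intrinsic barrier should be small in the gas phase. The forecaster expected the ester group beside the sulfur carbon to make the thiolate a softer, weaker nucleophile. The forecaster expected the aryl group on C2 to lose its conjugation with the alkene. The forecaster thought that the methoxy group might twist its ring. The forecaster expected the chlorine to help a little and O8 to act as a good charge sink.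

B: And the forming bond?

A: The forecaster expected a somewhat early transition state. The forecaster reasoned that sulfur would form long partial bonds, and that the forming bond should stay long.

B: Now the calculation. What stands behind its numbers?

A: OrbMol v2 (a neural network potential) supplied coordinates and energies. The potential was trained to match ωB97M-V with def2-TZVPD. A small network taught on similar steps at the potential's target DFT level corrected geometries and energies alike. The scale is gas-phase electronic energy, from the complex of both partners.

B: How high is the climb?

A: The calculation returns a barrier of 6.5 kcal/mol. The blind forecast of 6.0 kcal/mol for the barrier ended up 0.5 kcal/mol too low. Only one starting arrangement and conformer of the partners was followed.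

B: And the balance of the step?

A: Here the calculation yields a -2.5 kcal/mol reaction energy between the path's two minima.

B: Now the bonds.

A: GFN2-xTB supplied the Wiberg bond orders and the charges. The saddle point shows a bond order of 0.23 for C2-S1 in the transition state, a bond order of 1.58 for C9-C2 and a bond order of 1.15 for C4-C9. Beside these stands a bond order of 1.68 for C4-O8.

B: Where does the charge sit?

A: The substrate has taken up electron density at the transition state, and the thioglycolate thiolate has given up electron density at the saddle point.

B: What about the distance across the new bond?

A: The optimised structures have C2-S1 at 1.89 Å at the end of the path.

B: And at the transition state?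

A: There the structure has C2-S1 measuring 2.66 Å at the transition state. The forecast of 2.45 Å for C2-S1 turned out 0.21 Å too short. The saddle point lies below the separated partners.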